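A: How high is the barrier when these two amides turn?

B: Behind the energies and coordinates stands the neural network potential OrbMol v2.

A: To the drawing, then: `C(=O)(c1cc(=O)c2c(c(C)[c:1](cc2)[NH:5][C:2](=[O:4])[C:6](=[O:3])O)[nH]1)O`, compound P, and `[NH:14]([C:13](=[O:8])[CH2:11][Cl:9])[c:10]1c(C#N)c(cs1)Nc1c(C)n(C)n(c1=O)-c1ccccc1`, compound Q.

B: In each the step is a rotation about the carbon-nitrogen bond of an N-aryl amide.

A: Alike in both: a carbonyl carbon joined to a nitrogen that bears a hydrogen and a ring carbon.

B: They differ around it. In compound P, C2 is bonded to C6, the carbon of a carboxylic acid, and C1 sits in a benzene ring fused to a second ring, with a methyl group on the ring carbon beside it.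

A: In compound Q, C13 is bonded to C11, a methylene group carrying Cl9, and C10 sits in a thiophene ring, beside a carbon holding a cyano group.

B: Now the scale. The scale is gas-phase electronic energy, from the starting minimum. The computation shows a climb of 21.7 kcal/mol to the saddle point for compound P, and it gives a climb of 16.3 kcal/mol to the saddle point for compound Q. One starting conformer of each molecule was followed.

A: Take compound P first.

B: The side of O4 of compound P is held by C1 before the turn and by H5 after the turn. At the saddle point C1 and H5 of compound P straddle the carbonyl plane and lean toward O4. At the transition state the dihedral angle O4-C2-N5-H5 of compound P comes to 71°; it is about -170° before the turn and about 0° after the turn. The dihedral angle O4-C2-N5-C1 of compound P goes from about -10° before the turn to -69° at the saddle point and to about -170° after the turn.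

A: And the bonds?

B: C2-N5 of compound P goes from 1.36 Å before the turn to 1.43 Å in the transition state and to 1.36 Å after the turn. C2-O4 of compound P goes from 1.21 Å before the turn to 1.19 Å at the transition state and to 1.21 Å after the turn. The angle sum at N5 of compound P reads about 345° in the transition state, against 358° before the turn and 360° after the turn.

A: How far does H5 travel from O3, the carbonyl oxygen of the acid?

B: The distance H5···O3 of compound P moves from 2.2 Å through 3.2 Å in the transition state to 3.9 Å.

A: Do neighbouring bonds join in?

B: A turn about C1-N5 of compound P comes with the motion, and a turn about C2-C6 of compound P comes with the motion. At the transition state the departure from flat about C2-C6 of compound P comes to about 45°; it is about 5° before the turn and about 60° after the turn.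

A: And the end?

B: Counted from the start, the final form of compound P is 5.2 kcal/mol higher. That leaves 16.5 kcal/mol for the reverse step of compound P.

A: Now compound Q.

B: C10 and H14 of compound Q trade places: C10 is on the side of O8 before the turn, H14 after the turn. At the saddle point both groups on N14 of compound Q lean toward O8, one on each face of the carbonyl plane. Before the turn the torsion angle O8-C13-N14-H14 of compound Q is about 180°, at the saddle point 70°, after the turn about -5°. The dihedral angle O8-C13-N14-C10 of compound Q is about -5° before the turn, -65° at the transition state and about 170° after the turn.

A: Its bonds?

B: C13-N14 of compound Q reads 1.45 Å at the transition state, against 1.37 Å before the turn and 1.38 Å after the turn. At the saddle point C13-O8 of compound Q comes to 1.19 Å; it is 1.21 Å before the turn and 1.21 Å after the turn. C13-C11 of compound Q goes from 1.52 Å before the turn to 1.51 Å in the transition structure and to 1.52 Å after the turn. Before the turn the sum of the three bond angles at N14 of compound Q is 360°, at the transition state about 345°, after the turn 360°.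

A: Its neighbours?

B: A turn about C10-N14 of compound Q comes with the motion, and a turn about C13-C11 of compound Q comes with the motion. At the transition state the torsion N14-C13-C11-Cl9 of compound Q comes to 180°; it is about 130° before the turn and about -70° after the turn.

A: Its end?

B: The end of compound Q lies 1.4 kcal/mol above the start. The profile gives a barrier of 14.9 kcal/mol for the way back of compound Q.

A: What stands behind those energies?

B: OrbMol v2 was built to copy ωB97M-V in def2-TZVPD.

A: Are other routes open?

B: A single saddle point was computed in each molecule, and others may exist.

A: Set the two barriers side by side.

B: From compound Q to compound P the barrier goes up by 5.4 kcal/mol.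

A: Compound P also has a second carboxylic acid on its fused ring, and compound Q a phenyl-bearing ring linked through an amine nitrogen.

B: These molecules differ in more than the groups beside the axis.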